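I start with the groups. In `c1csc([C:6]#[N+:2][O-:1])c1` a thiophene ring sits on C6. C6 is triple-bonded to N2, and N2 carries O1. N2 holds the formal plus charge and O1 the formal minus. In `CO[C:7](C)=[CH2:9]` C7 carries a methoxy group and a methyl group. C7 is double-bonded to C9, a methylene end with nothing else on it. So one molecule brings a three-atom chain, C6, N2 and O1, and the other brings a two-atom unit, C7 and C9.

Now the whole change as drawn: `c1csc([C:6]#[N+:2][O-:1])c1.CO[C:7](C)=[CH2:9]>>CO[C@:7]1(C)[C:6](c2cccs2)=[N:2][O:1][CH2:9]1`.

As drawn, from left to right, this step is a 1,3-dipolar cycloaddition of a nitrile oxide to an alkene.

I read off the bonds. C6-C7 forms. O1-C9 forms. Those are the two new bonds. C7-C9 drops to a single bond. C6-N2 is drawn triple on the left and double on the right. The methoxy and methyl groups stay on C7, and the thiophene ring stays on C6. The product holds a five-membered ring, with oxygen and nitrogen as neighbours in it. I name its atoms in order: C7, C6, N2, O1, C9, and back to C7. The formal charges on N2 and O1 are gone in the drawn product. That is everything the drawing gives me. The rest needs the calculation.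

I fix the bookkeeping once. Unless something else is named, an energy here is an electronic energy at B3LYP-D3(BJ)/def2-SVP in the gas phase and a barrier is counted from the complex of the two partners. Bond orders are Wiberg bond orders in the IAO basis and charges are IAO charges. I also note the shape of the route: the path has a single stage.

I keep my eye on C6-C7 and O1-C9, the two gaps that must close. Once 26% of the stretch of the path in which the bonds change lies behind, the electronic energy at B3LYP-D3(BJ)/def2-SVP in the gas phase has come to 21.0 kcal/mol above the complex of the two partners; C6-C7 measures 2.31 Å (bond order 0.20), O1-C9 measures 2.31 Å (0.18).

Where does the transition state lie? The transition state is reached at 36% of the stretch of the path in which the bonds change.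

How high does it stand? The calculation gives a 22.2 kcal/mol barrier at B3LYP-D3(BJ)/def2-SVP in the gas phase, in electronic energy, above the complex of the two partners. Beside it stands a 24.9 kcal/mol barrier at ωB97M-V/def2-TZVP//B3LYP-D3(BJ)/def2-SVP in the gas phase, in electronic energy, above the complex of the two partners.

How far have the two forming bonds come there? At the transition state the two forming bonds stand, on average, at 32% of their change in bond order; under 40% counts as early and over 60% as late, so it is early; the per cent of the stretch measures something else, the place on the way.

I return to C6-C7 and O1-C9. Once 96% of the stretch of the path in which the bonds change lies behind, the electronic energy at B3LYP-D3(BJ)/def2-SVP in the gas phase has come to 16.6 kcal/mol below the complex of the two partners; C6-C7 measures 1.63 Å (bond order 0.89), O1-C9 measures 1.60 Å (0.86).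

The path goes on beyond the point at 96% of that stretch: the energy there is still 12.4 kcal/mol above the minimum at the product end of the path. The whole step comes to a -29.0 kcal/mol reaction energy at B3LYP-D3(BJ)/def2-SVP in the gas phase, in electronic energy, between the minima at the two ends of the path. This step's reaction energy is better taken from ωB97M-V/def2-TZVP, which on the same geometries gives -38.9 kcal/mol.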